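The question is what happens in the step `CC(C)(C)[N:4]=[N+:3]=[N-:2].C[C:6](C)=[CH2:5]>>CC(C)(C)[N:4]1[N:3]=[N:2][CH2:5][C:6]1(C)C`: which bonds change, how high the barrier stands and what the transition state looks like.

The forecaster reasoned from the structures, the bonds that change, the level, the medium and the question, and it reasoned with no number of the calculation in hand. On the left of the arrow stands a chain of three nitrogens, N4, N3 and N2, with a tert-butyl group on N4. Beside it stands a double bond between C5 and C6: C6 carries two methyl groups and C5 is a methylene end. The step drawn here, read from left to right, is a 1,3-dipolar cycloaddition of an azide to an alkene. Partner A is `CC(C)(C)[N:4]=[N+:3]=[N-:2]`, which bears N2, N3 and N4, and partner B is `[CH2:5]=[C:6](C)C`, which bears C5 and C6. Two bonds form, N4-C6 and N2-C5. The product holds a five-membered ring of N4, N3, N2, C5 and C6. In that ring N4-N3 drops to a single bond, and C6-C5 drops to a single bond.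

The forecaster reasoned that the two methyl groups on C6 would make partner B electron rich and polarize its highest occupied orbital toward C5. It reasoned that the accepting orbital of partner A would carry its largest lobe on the electrophilic end N2. The forecaster concluded that the main frontier interaction would pair C5 with N2, so N2-C5 should be the more developed bond. The forecaster thought that the tert-butyl group on N4 and the two methyl groups on C6 would push N4-C6 out. It expected a clearly uneven pair of contacts at the transition state, with N4-C6 the longer and N2-C5 the shorter.

The forecaster argued that partner A would have to bend and that partner B would have to lose its pi bond. It assumed that neither partner would be activated beyond the mild donation of the methyl groups. The forecaster inferred a slow addition and guessed a barrier above the complex of the two partners from these costs. The forecaster judged that two new sigma bonds would be paid for with one pi bond and the cumulated bonding of the azide, and that the step would release a moderate amount of energy. It expected a central transition state, with partial bonds beyond van der Waals contact and short of their final lengths.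

Now the calculation. It locates a saddle point with a single imaginary frequency of 374i cm-1. Along the path the bonds change in one stage.

Take the contact at the nitrogen that bears the tert-butyl group. The optimised structure has N4-C6 at 2.23 Å at the transition state. The forecast of 2.40 Å for N4-C6 is 0.17 Å longer than the calculated value. The other new contact appears as N2-C5 at 2.03 Å. For this one, the forecast of 2.12 Å for N2-C5 is 0.09 Å longer than the calculated value and counts as a hit. The path ends with N4-C6 at 1.49 Å at the product end of the path and N2-C5 at 1.47 Å.

The charges are IAO charges and the bond orders are of Wiberg's kind, in the IAO basis, at B3LYP-D3(BJ)/def2-SVP. The forming bonds show N4-C6 with a bond order of 0.29 at the transition state and N2-C5 with a bond order of 0.43. The bonds already present in the partners appear as N4-N3 with a bond order of 1.44, C6-C5 with a bond order of 1.48 and N3-N2 with a bond order of 2.01. N4-C6 stands at 31% of its change in bond order, and N2-C5 stands at 43% of its change in bond order. On average the two forming bonds stand at 37% of their change in bond order. On the position of the saddle point, the blind forecast that the transition state would be central does not hold: the saddle point is early.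

The frontier orbitals of the two partners come next. The gap from the HOMO of partner A to the LUMO of partner B at B3LYP-D3(BJ)/def2-SVP, 7.4 eV, is larger than the gap from the HOMO of partner B to the LUMO of partner A at B3LYP-D3(BJ)/def2-SVP, 6.0 eV. Between the two partners, partner B has given up 0.11 e of charge at the transition state, and partner A has taken up 0.11 e of charge at the transition state.

That leaves the energy. Here the level is ωB97M-V/def2-TZVP//B3LYP-D3(BJ)/def2-SVP in the gas phase, energies are told in electronic energy and a barrier is measured from the complex of the two partners, save where something else is named. Split by partner, the cost of the saddle point reads as follows in one sentence of its own: the 23.6 kcal/mol of electronic energy to distort partner A, the 10.6 kcal/mol of electronic energy to distort partner B and the electronic interaction energy of -18.1 kcal/mol between them add up to the barrier of 16.1 kcal/mol in electronic energy above the separated molecules at B3LYP-D3(BJ)/def2-SVP in the gas phase. Across the whole step the calculation has a reaction energy of -21.4 kcal/mol in electronic energy between the minima at the two ends of the path at ωB97M-V/def2-TZVP//B3LYP-D3(BJ)/def2-SVP in the gas phase. The step has to pass a 26.8 kcal/mol barrier in electronic energy above the complex of the two partners at ωB97M-V/def2-TZVP//B3LYP-D3(BJ)/def2-SVP in the gas phase. The blind forecast of 24.0 kcal/mol for the barrier in electronic energy above the complex of the two partners at ωB97M-V/def2-TZVP//B3LYP-D3(BJ)/def2-SVP in the gas phase lies 2.8 kcal/mol under the calculated value.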